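Take the step as drawn: `Cl[C:6]#[N+:1][O-:3].c1coc([C:4]2=[CH:7]CCCC2)n1>>Cl[C:6]1=[N:1][O:3][C@H:7]2CCCC[C@@:4]12c1ncco1`. What can be read off it before anything is computed? C6 carries a chlorine atom and is triply bonded to N1, which bears the formal positive charge. O3 is bonded to N1 and bears the formal negative charge. On the other partner, C4 and C7 share a double bond. That double bond stands in a six-membered ring of carbon atoms. C4 also carries a five-membered ring with oxygen and nitrogen in it, attached through the ring carbon between those two atoms, and C7 carries one hydrogen.

Now compare the two sides. C6-C4 forms, O3-C7 forms, and C4-C7 drops to a single bond. In the product, C6 and N1 share a double bond and chlorine remains on C6. A new five-membered ring is fused to the six-membered one.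

As drawn, from left to right, this step is a 1,3-dipolar cycloaddition of a nitrile oxide to an alkene.

What has to be known before anyone quotes a barrier for this? How high does the saddle point stand, counted from where, and in which kind of energy? Does the figure stay the same when identical structures are handed to another method?

The terms come first: the level is ωB97M-V/def2-TZVP//B3LYP-D3(BJ)/def2-SVP in the gas phase, the energies are given in electronic energy and a barrier is counted from the separated molecules, unless something else is named. The saddle point of this step comes with a barrier of 10.4 kcal/mol above the separated molecules, in electronic energy at ωB97M-V/def2-TZVP//B3LYP-D3(BJ)/def2-SVP in the gas phase.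

That figure belongs to one method on one set of structures. What becomes of it when the structures are held fixed and only the energy is evaluated anew? Keeping the structures of the saddle point and of the minima on both sides as B3LYP-D3(BJ)/def2-SVP gave them, the barrier in electronic energy above the separated molecules in the gas phase is 5.3 kcal/mol at B3LYP-D3(BJ)/def2-SVP, 13.3 kcal/mol at B3LYP/6-31G(d), 6.2 kcal/mol at PBE0-D3(BJ)/def2-SVP and 10.4 kcal/mol at ωB97M-V/def2-TZVP.

A sceptic also asks for a reference. How far do two of those values stand from the value at the level that supplied the geometries? From B3LYP-D3(BJ)/def2-SVP to B3LYP/6-31G(d)//B3LYP-D3(BJ)/def2-SVP the barrier, counted from the separated molecules, rises by 8.0 kcal/mol; both barriers are in electronic energy in the gas phase. From B3LYP-D3(BJ)/def2-SVP to PBE0-D3(BJ)/def2-SVP//B3LYP-D3(BJ)/def2-SVP the barrier, counted from the separated molecules, moves by 0.9 kcal/mol: the two values count as about the same; both barriers are in electronic energy in the gas phase.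

One question remains: where does the step lead?

The path has a reaction energy of -38.7 kcal/mol between the minima at the two ends of the path, in electronic energy at B3LYP-D3(BJ)/def2-SVP in the gas phase.

The step has a reaction energy of -49.4 kcal/mol between the minima at the two ends of the path, in electronic energy at ωB97M-V/def2-TZVP//B3LYP-D3(BJ)/def2-SVP in the gas phase.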